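Student: Which bonds change in this step, and how far does its barrier depend on the kind of calculation?

Tutor: Start with the groups on and next to the reacting atoms, in the reaction as drawn: `CS[C:7](=[S:2])[O:6][CH2:9][CH2:4]c1ccccc1F>>CS[C:7]([SH:2])=[O:6].Fc1ccccc1[CH:4]=[CH2:9]`. The step drawn here, read from left to right, is a Chugaev elimination. The left side holds one neutral molecule, `CS[C:7](=[S:2])[O:6][CH2:9][CH2:4]c1ccccc1F`. C7 is the carbon of a thiocarbonyl group: it carries S2 by a double bond, O6 by a single bond, and a methylthio group as its third substituent. O6 is bonded to C9, a methylene carbon that bears two hydrogens and is joined to C4. C4 is a methylene carbon too: it bears H4, another hydrogen and a benzene ring. That six-membered ring carries a fluorine atom on the carbon next to the one bonded to C4, which places the fluorine ortho to the chain. The methylthio group and the ring stand unchanged on the right side.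

Now take the bonds between the named atoms. Two bonds break: H4-C4 and C9-O6. One bond forms: H4-S2. C4-C9 rises to a double bond. O6-C7 rises to a double bond, and C7-S2 drops to a single bond. At the saddle point the reacting atoms S2, C7, O6, C9, C4 and H4 form a ring of six atoms. The right side holds two molecules. In `[CH2:9]=[CH:4]c1ccccc1F`, C4 bears the aryl ring and one hydrogen, and C9 is a terminal methylene carbon. In `CS[C:7](=[O:6])[SH:2]`, C7 bears the methylthio group, the carbonyl oxygen O6 and S2, which now carries the former H4.

Both barriers are electronic energies in the gas phase, counted from the reactant at its lowest located minimum, on geometries from B3LYP-D3(BJ)/def2-SVP. From B3LYP/def2-SVP to B3LYP-D3(BJ)/def2-SVP this step's barrier goes from 37.6 kcal/mol to 40.2 kcal/mol: by +2.6 kcal/mol. Of its class 94 steps are computed alike: for them that move has a median of -0.5 kcal/mol, and eight of ten lie between -1.6 kcal/mol and +0.8 kcal/mol: this step lies over the upper end of that span. Between B3LYP/def2-SVP and B3LYP-D3(BJ)/def2-SVP the class's median move is small, -0.5 kcal/mol: on a next step of this class computed alike it is the allowance that counts: 1.3 kcal/mol around the barrier at B3LYP/def2-SVP with the median added, as in eight of ten or more of these steps. For this step the sum is 37.1 kcal/mol and the barrier at B3LYP-D3(BJ)/def2-SVP 40.2 kcal/mol: 3.1 kcal/mol apart, outside the allowance; with nothing added the two barriers lie 2.6 kcal/mol apart; this step is itself among the 94 steps counted.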